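Start with what hangs on the atoms that react. The ketene partner is bromoketene, `O=[C:8]=[CH:4]Br`. Its end carbon C4 carries one bromine and one hydrogen and is double-bonded to C8. C8 carries just its own oxygen, also by a double bond, so the two double bonds run in a row from C4 through C8 to that oxygen. The other partner is pivalaldehyde, `CC(C)(C)[CH:7]=[O:5]`. Its carbonyl carbon C7 carries one hydrogen and a tert-butyl group, and O5 is the carbonyl oxygen, bonded to C7 alone. The quaternary carbon of the tert-butyl group is bonded directly to C7, and the three methyl groups sit on that quaternary carbon. Neither molecule has a formal charge as drawn.

Now the reaction as drawn, which is a single step. C4-C7 forms, joining the bromine-bearing carbon to the aldehyde carbon. C8-O5 forms, joining the central ketene carbon to the aldehyde oxygen. In the same step, C4-C8 drops to a single bond and C7-O5 drops to a single bond.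

The product, `CC(C)(C)[C@H:7]1[C@H:4](Br)[C:8](=O)[O:5]1`, is a lactone with a four-membered ring. Going round the ring, the atoms are C4, C7, O5 and C8. The bromine stays on C4 along with its hydrogen, and the tert-butyl group stays on C7 along with its hydrogen, so the two groups end up on neighbouring ring carbons. C8 keeps its double-bonded oxygen, now the lactone carbonyl outside the ring, and O5 is now the ring oxygen. C4 and C7 are both stereocentres in the product, and each is drawn with a defined configuration.

This reaction's class has a card, which rests on 31 reactions of our own computing; each is, as drawn, a [2+2] cycloaddition of a ketene with a carbonyl compound to a beta-lactone, and has a path that joins its two ends; all of them pair a monosubstituted ketene with an aliphatic aldehyde, come from parent structures in which the group on the ketene's end carbon and the group on the aldehyde's carbonyl carbon are varied, and have 9 to 12 non-hydrogen atoms in all. At ωB97M-V/def2-TZVP//B3LYP-D3(BJ)/def2-SVP in the gas phase, all energies are electronic; a barrier counts from the separated molecules. From 11.7 kcal/mol to 23.1 kcal/mol run the middle eight tenths of the card's barriers; the median of all is 17.9 kcal/mol. How far such an estimate carries, the members show: left out in turn and given the median of the others, they are missed by 3.3 kcal/mol on the mean; for 48% of them the estimate lies within two kcal/mol. Left out in its turn, this reaction is given 17.9 kcal/mol. The calculation gives a barrier of 17.3 kcal/mol. That lies inside the span of the card's middle eight tenths. At 0.6 kcal/mol too high, the estimate's miss is smaller than the card's mean error of 3.3 kcal/mol. At the saddle point, for C4-C7 eight of ten of the card's reactions have 2.10 Å to 2.45 Å, the card estimates 2.33 Å, and the calculation gives 2.39 Å; for C8-O5 eight of ten of the card's reactions have 1.68 Å to 2.10 Å, the card estimates 1.83 Å, and the calculation gives 1.69 Å. Judged by how far the bond changes have come, the transition state is early.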